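A: `CN(C)C[C:8](N)=[O:10].[H][H]>>CN(C)C[CH:8](N)[OH:10]` is the first reaction and `[C-:3]#[O+:4].C[NH:1][C:2]#N>>C[NH:1][C:3](=[O:4])[C:2]#N` is the second reaction. C8 is the carbonyl carbon of a primary amide group: it holds the amino group, a double bond to O10 and a methylene group, and that methylene group leads on to a dimethylamino group. O10 is the carbonyl oxygen of the same amide group. Ha and Hb are the two atoms of molecular hydrogen, bonded to each other and to nothing else. N1 is a nitrogen that carries a methyl group and a hydrogen atom, and its third bond goes to C2. C2 is the carbon of a cyano group. C3 and O4 are the carbon and the oxygen of carbon monoxide, joined by a triple bond, with a formal minus charge on C3 and a formal plus charge on O4.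

B: Stay with C8 for now and tell me what it holds in the product.

A: C8 holds four single bonds in the product: to Ha, to O10, to the nitrogen of the amino group and to the methylene group. O10 has become a hydroxyl oxygen and carries Hb. The dimethylamino group and the methylene group appear unchanged on both sides of the arrow, and the amino group stays on C8.

B: Then give me the bonds around Hb-Ha.

A: Hb-Ha breaks. C8-Ha forms, and O10-Hb forms. C8-O10 drops to a single bond. The hydrogen molecule is gone from the drawing, the carbonyl group is gone with it, and in their place stand a hydroxyl group and a new carbon-hydrogen bond on C8. At the transition state the reacting atoms form a ring of four atoms, and those are C8, O10, Hb and Ha.

B: Now N1-C2, the bond that ties the cyano group to nitrogen.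

A: N1-C2 breaks. N1-C3 forms, and C3-C2 forms. The carbon of carbon monoxide ends up between N1 and the cyano carbon C2. C3-O4 drops to a double bond, and the two formal charges disappear from the drawing. N1 keeps its methyl group and its hydrogen atom. At the transition state three of the four named atoms form a ring, and a bond that changes lies outside it.

B: Read the product around C3 for me, O4 included.

A: C3 is now a carbonyl carbon with O4 as its oxygen. It carries N1 on one side and the cyano group on the other, so the product holds an amide group with a cyano group on its carbonyl carbon. The cyano group itself comes through intact: its carbon-nitrogen triple bond is drawn on both sides of the arrow.

B: Set the two drawings against each other in words, and leave the labels out for that.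

A: Each reaction makes two new bonds and breaks one. In each, a bond between carbon and oxygen goes down by one in order, and in each that carbon carries a nitrogen in the product. The carbonyl group runs opposite ways: the first reaction starts with one and ends without it, and the second reaction starts from carbon monoxide and ends with one. The heavy-atom frame of the first reaction stays whole, and both new bonds go to hydrogen. In the second reaction a bond between heavy atoms breaks, a new carbon-carbon bond appears, and the cyano group moves from nitrogen to carbon. The first reaction carries a dimethylamino group that takes part in none of the changes, and formal charges appear in the drawing of the second reaction alone.

B: Say where the hydrogen sits at the changing bonds, with Ha and Hb named.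

A: Ha and Hb sit at three of the four changing bonds, and C8-O10 is the remaining one. The hydrogen atom on N1 stays on N1 from one side of the arrow to the other. Put the two drawings side by side at those changing bonds: one or more of the bonds that form or break in the first reaction end at a hydrogen atom, in the second reaction none does; both start from two molecules and end as one; the two are paired because their electronic barriers lie within 5.0 kcal/mol, their heavy atoms within three, they share no molecule and are not of one class. Each barrier is counted from the separated molecules; all stand at ωB97M-V/def2-TZVP on geometries from B3LYP-D3(BJ)/def2-SVP in the gas phase. Zero-point and thermal terms come from a frequency calculation at B3LYP-D3(BJ)/def2-SVP, at 298.15 K. From electronic energy to free energy, the first reaction's barrier in kcal/mol reads 68.2 (electronic energy), 69.9 (zero-point energy added), 68.2 (enthalpy), 76.9 (free energy, harmonic, 1 atm), 75.0 (free energy, low modes after Grimme, 1 M). The barrier of the second reaction, kind by kind, in kcal/mol: 67.6 (electronic energy), 67.9 (with zero-point energy), 66.9 (enthalpy), 77.6 (free energy, harmonic, 1 atm), 75.7 (free energy, low modes after Grimme, 1 M). At 298.15 K a move of the standard state from 1 atm to 1 M takes 1.9 kcal/mol (RT ln 24.46) off both free-energy barriers: two molecules become one saddle point in each reaction. The low modes' treatment after Grimme moves the first reaction's barrier by about 0.0 and the second's by about +0.1 kcal/mol in the last step, apart from the standard state. The two barriers lie within 1.0 kcal/mol of each other at both ends of the series, in electronic energy and in free energy (low modes after Grimme, 1 M). Step by step, the first reaction's barrier less the second's changes by +1.4 with zero-point energy, by -0.7 on the way to enthalpy, by -2.0 on the way to free energy and by 0.0 kcal/mol in the last step: together -1.3 kcal/mol, from +0.6 kcal/mol in electronic energy to -0.7 kcal/mol in free energy (low modes after Grimme, 1 M); a plus raises the first reaction's barrier against the second's. No other step moves the gap as far as the step to free energy does; among pairs of this kind (a hydrogen at the changing bonds in one reaction alone; both from two molecules to one) chosen as this one is, computed alike, in which one step leads at all, it is that step in 42 of every 100; the step to free energy and zero-point energy pull against each other. From enthalpy to free energy (harmonic, 1 atm) the second reaction's barrier shifts by +10.7 and the first reaction's by +8.7 kcal/mol; 2.0 kcal/mol lies between the two steps, and the higher one is the second reaction's. Of the first reaction's step of +8.7 kcal/mol from enthalpy to free energy (harmonic, 1 atm), translation gives +8.3, rotation +0.9, the vibrations -0.5 kcal/mol. The second reaction: translation +10.4, rotation +2.4, vibrations -2.1 kcal/mol: together the step of +10.7 kcal/mol from enthalpy to free energy (harmonic, 1 atm). The gap between the two steps comes from the motion of whole molecules (translation and rotation), 3.6 kcal/mol; 1.6 kcal/mol of it is taken back by the vibrations; the larger of the two differences comes from the motion of whole molecules in 82 of 100 pairs of this kind in which this step leads. In 67 of 100 pairs of this kind the zero-point step is the lower where a hydrogen is among the atoms whose bonds form or break; in this pair it is the other way round; here every pair of the kind is counted, whichever step leads, and only the two zero-point steps are compared.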